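Which of the two silicon-carbon bonds has come further at the saddle point of `F[Si:2](F)(F)[CH2:5]/[CH:7]=[CH:9]/c1ccc(Cl)cc1>>F[Si:2](F)(F)[C@@H:9](c1ccc(Cl)cc1)[CH:7]=[CH2:5]`, and how high does that saddle point lie?

As drawn, from left to right, this step is a 1,3-silyl shift of an allylsilane.

The drawing can be read atom by atom. Si2 carries three fluorine atoms and sits on the methylene carbon C5. C5 is joined to C7, and C7 is doubly bonded to C9, which bears one hydrogen and the chlorine-bearing phenyl ring. In the product, Si2 stands on C9, which keeps that ring, and C7 and C5 make up a terminal vinyl group. Si2-C9 forms and Si2-C5 breaks. C5-C7 rises to a double bond and C7-C9 drops to a single bond.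

What is open can be put plainly. How long are the two silicon-carbon contacts at the saddle point? How far has each changed? Does charge shift between the ends of the three-carbon chain?

The path starts with Si2-C5 measuring 1.85 Å at the reactant end of the path and finishes with Si2-C9 measuring 1.86 Å at the product end of the path. Between these ends, the saddle point has Si2-C9 at 2.18 Å and Si2-C5 at 2.23 Å at the transition state.

By bond order is meant the Wiberg bond order in the IAO basis, by charge the IAO charge, at B3LYP-D3(BJ)/def2-SVP. The optimised saddle point holds an Si2-C9 bond order of 0.34 at the transition state and an Si2-C5 bond order of 0.30. Si2-C9 stands at 40% of its change in bond order, and Si2-C5 stands at 66% of its change in bond order. At the transition state, Si2-C9 is less advanced than Si2-C5.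

Where does this structure lie between reactant and product? This is a central transition state, and along the path the bonds change in one stage. The calculation assigns it a synchronicity of 0.76 at the transition state.

Now the charges at the chain ends, each beside its value in the reactant. The carbon that silicon leaves appears as C5 with a charge of -0.58 e at the reactant end of the path and C5 with a charge of -0.44 e at the transition state. The carbon that silicon reaches appears as C9 with a charge of -0.14 e at the reactant end of the path and C9 with a charge of -0.30 e at the transition state. The silicon atom itself appears as Si2 with a charge of 1.78 e at the reactant end of the path and Si2 with a charge of 1.78 e at the transition state.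

That leaves the height of the saddle point. The level here is ωB97M-V/def2-TZVP//B3LYP-D3(BJ)/def2-SVP in the gas phase and the kind of energy electronic energy, save where another is named; a barrier is measured from the minimum at the reactant end of the path. Level after level on the same structures (the saddle point and the minima on both sides, from B3LYP-D3(BJ)/def2-SVP), the barrier in electronic energy above the minimum at the reactant end of the path in the gas phase reads 47.3 kcal/mol at B3LYP-D3(BJ)/def2-SVP, 49.9 kcal/mol at B3LYP-D3(BJ)/def2-TZVP, 46.0 kcal/mol at M06-2X/6-31G(d), 43.7 kcal/mol at PBE0-D3(BJ)/def2-SVP and 47.5 kcal/mol at ωB97M-V/def2-TZVP.

Where does the step end? The two ends of the path are separated by a 5.4 kcal/mol reaction energy in electronic energy between the minima at the two ends of the path at ωB97M-V/def2-TZVP//B3LYP-D3(BJ)/def2-SVP in the gas phase.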